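Look at the left side of `CC(C)O[C:7]1=[CH:2][CH2:9][N:5]=[N:1][CH2:6]1>>CC(C)O[C:7]([CH:2]=[CH2:9])=[CH2:6].[N:5]#[N:1]` and start with the groups. An isopropoxy group is bonded through its oxygen to C7, and C7 carries the one carbon-carbon double bond of the ring, to C2. C2 bears a single hydrogen. Next to the two nitrogens you find two methylene carbons: C9 on N5 and C6 on N1. So each nitrogen has one carbon neighbour, and the two nitrogens share a double bond.

What closes the ring? Walk round it from C7: C2, C9, N5, N1, C6 and back to C7. That makes a six-membered ring with two double bonds, one between carbons and one between nitrogens.

Now go to the right side and ask what has to happen. The two nitrogens leave as a molecule of nitrogen, so C9-N5 breaks and C6-N1 breaks. Those are the only two bonds that break, and no bond forms between atoms that were unbonded. The rest is a matter of bond order. N1-N5 rises to a triple bond. C9-C2 rises to a double bond. C7-C6 rises to a double bond. C2-C7 drops to a single bond. Count them, and you see that all six bonds of the ring change in one way or another.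

What remains is an open chain of four carbons, C9, C2, C7 and C6, with a double bond at each end. The isopropoxy group is still on C7, and none of its bonds is on the list of changes.

How high is the barrier to this loss of nitrogen?

Each number in a solvent rests on single points at the gas-phase geometries, in electronic energy at B3LYP-D3(BJ)/def2-SVP, and is set against the gas phase; the barrier is counted from the minimum at the reactant end of the path; up to 0.5 kcal/mol counts as about the same.

The calculation gives this step a barrier of 9.5 kcal/mol in the gas phase.

In acetonitrile the conductor-like model raises the barrier by 1.8 kcal/mol and SMD raises it by 2.5 kcal/mol.

In toluene the conductor-like model raises the barrier by 1.0 kcal/mol and SMD raises it by 1.5 kcal/mol.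

In the conductor-like model the barrier comes out 0.8 kcal/mol higher in acetonitrile than in toluene.

The charges are IAO charges.

The labelled atoms are the ring atoms as drawn, C7, C2, C9, N5, N1 and C6: at them C9-N5 and C6-N1 break, C9-C2 and C7-C6 rise to double bonds, N1-N5 rises to a triple bond, and C2-C7 drops to a single bond.

The labelled atoms bear about as much charge, whatever its sign, at the transition state as at the reactant end of the path.

In every 100 steps computed alike whose labelled atoms bear about as much charge, signs aside, at the transition state, acetonitrile in the conductor-like model lowers the barrier in 51, raises it in 16 and leaves it about the same in 33: this step belongs to the 16 with the higher barrier; in SMD acetonitrile raises this step's barrier.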